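A: Start from the drawn ring, `C[c:8]1[n:4][cH:5][n:6](C)[c:7]1C`. It has five ring atoms: C8, N4, C5, N6 and C7. C8 and C7 each carry a methyl group, N6 carries a methyl group, and C5 carries only a hydrogen and stands between the two nitrogens.

B: And the product?

A: `C[C:8]1(/[C:7](C)=[N:6]/C)[N:4]=[CH:5]1`. There C8 is a ring atom of a three-membered ring with N4 and C5, and it still holds its methyl group. C7 now stands outside that ring, attached to C8, with its methyl group and with N6.

B: Then which bonds have to change?

A: C8-C5 forms, and N6-C5 breaks. That releases N6 from the ring and closes the small one. As drawn, N6-C7 rises to a double bond and C7-C8 drops to a single bond. C5 keeps its hydrogen throughout.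

B: What do the reacting atoms look like at the saddle point?

A: They form a ring of four atoms there.

B: A five-membered ring is given up for a three-membered one with an imine side chain. How high is the climb, and where does the far minimum lie?

A: For the convention, the level is B3LYP-D3(BJ)/def2-SVP in the gas phase and the energies are given in electronic energy, unless something else is named; a barrier is counted from the minimum at the reactant end of the path. For the climb the calculation gives a barrier of 107.9 kcal/mol in electronic energy above the minimum at the reactant end of the path at B3LYP-D3(BJ)/def2-SVP in the gas phase. For the far end it gives a reaction energy in electronic energy between the minima at the two ends of the path at B3LYP-D3(BJ)/def2-SVP in the gas phase that comes to 65.1 kcal/mol.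

B: The saddle point and both minima were optimised there. What happens to the number when the dispersion term is left off?

A: The calculation then gives a barrier of 107.4 kcal/mol in electronic energy above the minimum at the reactant end of the path at B3LYP/def2-SVP//B3LYP-D3(BJ)/def2-SVP in the gas phase. Stated as a shift, at B3LYP-D3(BJ)/def2-SVP, in electronic energy, the D3(BJ) dispersion term moves the barrier, counted from the minimum at the reactant end of the path, by 0.5 kcal/mol, which counts as about the same.

B: And the reaction energy there?

A: The calculation gives a reaction energy in electronic energy between the minima at the two ends of the path at B3LYP/def2-SVP//B3LYP-D3(BJ)/def2-SVP in the gas phase that comes to 65.0 kcal/mol.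

B: Now single points with another level on the same set of structures. How much does the barrier move?

A: The next level gives a barrier of 104.6 kcal/mol in electronic energy above the minimum at the reactant end of the path at M06-2X/def2-TZVP//B3LYP-D3(BJ)/def2-SVP in the gas phase. Against the geometry's own level, going from B3LYP-D3(BJ)/def2-SVP to M06-2X/def2-TZVP//B3LYP-D3(BJ)/def2-SVP, in electronic energy in the gas phase, lowers the barrier, counted from the minimum at the reactant end of the path, by 3.3 kcal/mol.

B: Its reaction energy?

A: The calculation gives a reaction energy in electronic energy between the minima at the two ends of the path at M06-2X/def2-TZVP//B3LYP-D3(BJ)/def2-SVP in the gas phase that comes to 61.0 kcal/mol.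

B: One level remains. What does it give for the far minimum, and what for the barrier?

A: For the far minimum the calculation gives a reaction energy in electronic energy between the minima at the two ends of the path at ωB97M-V/def2-TZVP//B3LYP-D3(BJ)/def2-SVP in the gas phase that comes to 61.1 kcal/mol. For the climb it gives a barrier of 104.2 kcal/mol in electronic energy above the minimum at the reactant end of the path at ωB97M-V/def2-TZVP//B3LYP-D3(BJ)/def2-SVP in the gas phase.

B: And the shift?

A: As the calculation has it, going from B3LYP-D3(BJ)/def2-SVP to ωB97M-V/def2-TZVP//B3LYP-D3(BJ)/def2-SVP, in electronic energy in the gas phase, lowers the barrier, counted from the minimum at the reactant end of the path, by 3.8 kcal/mol.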